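A forecaster handed this step had the reactants and the product as drawn, the list of bonds that change, the level of theory and the medium; it had no number from the calculation, neither an energy nor a length nor a charge. The step as drawn is `N[C:6](O)=[O:7].C[CH:9]=[C:3](O)O>>C[CH:9]1[O:7][C:6](N)(O)[C:3]1(O)O`. Partner A is `C[CH:9]=[C:3](O)O`, which bears C3 and C9, and partner B is `N[C:6](=[O:7])O`, which bears C6 and O7. In partner A, C3 carries two hydroxyl groups and is double-bonded to C9, which carries a methyl group and a hydrogen. In partner B, C6 carries an amino group and a hydroxyl group and is double-bonded to O7. Two bonds form, C3-C6 and C9-O7. C3-C9 drops to a single bond and C6-O7 drops to a single bond. The product is a four-membered ring of C3, C6, O7 and C9, in which C3 keeps both hydroxyl groups and C6 keeps its amino and hydroxyl groups.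

From these structures the forecaster reasoned that a four-membered closure across a carbonyl and an alkene would be orbitally mismatched for a flat approach. It expected the ring to need a twisted geometry. It thought that strong polar assistance would be missing. The forecaster judged that C9 and O7 would both be electron-rich ends, and it reasoned that their union would be electronically disfavoured. It expected donation from the amino and hydroxyl groups on C6 to dampen the electrophilicity of that carbon. The forecaster inferred its barrier from these handicaps. The forecaster reasoned that neither polar pairing would be strongly favoured, and it pictured both new bonds as partly made at the saddle point. It reasoned that a carbon-carbon bond would be intrinsically the longer one, so it expected C3-C6 to sit a little longer than C9-O7. The forecaster concluded that the transition state would be central between reactants and product.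

These lines of thought can now be set against the calculation, one item after the other. How high is the climb? Before any energy enters, the convention: unless something else is named, an energy here is an electronic energy at M06-2X/def2-TZVP on geometries from B3LYP-D3(BJ)/def2-SVP in the gas phase, and a barrier is counted from the separated molecules. The separated partners come first, through their frontier orbitals. Partner A has the HOMO of partner A at -5.9 eV at B3LYP-D3(BJ)/def2-SVP and the LUMO of partner A at 1.0 eV at B3LYP-D3(BJ)/def2-SVP. Partner B has the HOMO of partner B at -7.5 eV at B3LYP-D3(BJ)/def2-SVP and the LUMO of partner B at 1.2 eV at B3LYP-D3(BJ)/def2-SVP. The gap from the HOMO of partner B to the LUMO of partner A at B3LYP-D3(BJ)/def2-SVP, 8.5 eV, is larger than the gap from the HOMO of partner A to the LUMO of partner B at B3LYP-D3(BJ)/def2-SVP, 7.1 eV. Bringing the partners to the saddle point costs energy in each of them, and the two costs differ: the electronic distortion energy of partner B at B3LYP-D3(BJ)/def2-SVP in the gas phase, 26.5 kcal/mol, is larger than that of partner A, 20.2 kcal/mol. The interaction between the distorted partners enters the same balance. The 20.2 kcal/mol of electronic energy to distort partner A, the 26.5 kcal/mol of electronic energy to distort partner B and the electronic interaction energy of 17.2 kcal/mol between them add up to the barrier of 63.9 kcal/mol in electronic energy above the separated molecules at B3LYP-D3(BJ)/def2-SVP in the gas phase. The step then carries a barrier of 69.1 kcal/mol in electronic energy above the separated molecules at M06-2X/def2-TZVP//B3LYP-D3(BJ)/def2-SVP in the gas phase. The blind forecast of 42.0 kcal/mol for the barrier in electronic energy above the separated molecules at M06-2X/def2-TZVP//B3LYP-D3(BJ)/def2-SVP in the gas phase lies 27.1 kcal/mol under the calculated value.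

The geometry of the saddle point is the next question, beginning with the new carbon-carbon bond. The optimised structure has C3-C6 at 1.95 Å at the transition state. The forecast of 2.08 Å for C3-C6 is 0.13 Å longer than the calculated value and counts as a hit. The new carbon-oxygen bond is the second item of the geometry. In the same structure stands C9-O7 at 2.02 Å. The forecast of 2.02 Å for C9-O7 is exactly the calculated value and counts as a hit. The guess that C3-C6 would sit a little longer than C9-O7 does not hold, however: at the saddle point C3-C6 is the shorter of the two. For scale, the path ends with C3-C6 at 1.56 Å at the product end of the path and C9-O7 at 1.46 Å.

What remains is the look of the transition state, and for it charges and bond orders are needed. The charges are IAO charges and the bond orders are of Wiberg's kind, in the IAO basis, at B3LYP-D3(BJ)/def2-SVP. Between the molecules, partner A has given up 0.15 e of charge at the transition state, and partner B has taken up 0.15 e of charge at the transition state. Within partner A, the path leads from C9 with a charge of -0.23 e at the reactant end of the path to C9 with a charge of 0.08 e at the transition state, and from C3 with a charge of 0.35 e at the reactant end of the path to C3 with a charge of 0.22 e at the transition state. Within partner B, it leads from O7 with a charge of -0.50 e at the reactant end of the path to O7 with a charge of -0.65 e at the transition state, and from C6 with a charge of 0.58 e at the reactant end of the path to C6 with a charge of 0.57 e at the transition state. The bonds themselves carry the rest of the account. The two new bonds show a bond order of 0.41 for C3-C6 and a bond order of 0.28 for C9-O7. The other two bonds of the ring show a bond order of 1.19 for C3-C9 and a bond order of 1.18 for C6-O7. C3-C6 has covered 46% of the way to its product bond order, and C9-O7 has covered 31% of the way to its product bond order. The two forming bonds have made 38% of their change in bond order on average, alongside a synchronicity of 0.79 at the transition state. As to the position of the saddle point along the path, the blind forecast that the transition state would be central does not hold: the saddle point is early.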